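Read as drawn, `CC(=O)[C:4]#[N+:9][O-:6].C1CC1[C:8]#[CH:2]>>CC(=O)[c:4]1[n:9][o:6][c:8](C2CC2)[cH:2]1` carries an acetyl group on C4 and a cyclopropyl group on C8, and the one other substituent on the reacting carbons is the hydrogen on C2.

The step drawn here, read from left to right, is a 1,3-dipolar cycloaddition of a nitrile oxide to an alkyne.

The nitrile oxide `CC(=O)[C:4]#[N+:9][O-:6]` supplies three of the reacting atoms, C4, N9 and O6. C4 is triple-bonded to N9, and N9 is singly bonded to O6. N9 carries a formal positive charge and O6 a formal negative charge. The carbonyl carbon of the acetyl group is bonded directly to C4, and that carbonyl carbon holds a methyl group and a doubly bonded oxygen. The alkyne `[CH:2]#[C:8]C1CC1` supplies the other two reacting atoms, C8 and C2, joined by a triple bond. C2 is the end of that chain. C8 is bonded to a carbon of the cyclopropyl group. That group is a ring of three carbons.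

Two bonds form. C4-C2 joins the carbon of the nitrile oxide to the hydrogen-bearing end of the alkyne. O6-C8 joins the oxygen of the nitrile oxide to the alkyne carbon that holds the cyclopropyl group. In the product `CC(=O)[c:4]1[cH:2][c:8](C2CC2)[o:6][n:9]1` the five atoms make up one ring of five members, read around as C4, N9, O6, C8 and C2. N9 and O6 are neighbours in that ring, and C2 stands between C4 and C8 and keeps its hydrogen. The acetyl group remains on C4 and the cyclopropyl group remains on C8, each drawn unchanged, with C2 as the ring atom between their two points of attachment. The formal charges on N9 and O6 are gone from the drawing of the product.

Three bonds among the five atoms stay in place while their drawn form changes. C4-N9 and C2-C8, each drawn triple in its reactant, are bonds of the new ring in the product. N9-O6, drawn single in the nitrile oxide, is also a bond of that ring. None of the three comes apart. At the saddle point the five atoms C4, N9, O6, C8 and C2 form a ring.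

At B3LYP-D3(BJ)/def2-SVP in the gas phase: electronic energies, counted from the complex of the two partners; a bond's progress is the share made of its change in Wiberg bond order between the path's two ends.

The step has a barrier of 10.9 kcal/mol and a reaction energy of -79.3 kcal/mol.

At the saddle point C4-C2 measures 2.13 Å (bond order 0.27) and O6-C8 measures 2.86 Å (bond order 0.11).

The 118 steps of its class, computed alike, have a median of 18% for how far the two forming bonds have come at the saddle point, and eight of ten lie between 16% and 20%; here it is 15% on the mean: this step lies at the lower edge of that span, within a point of its end.

Of these steps the half with a reaction energy of -76.2 kcal/mol or under has its saddle points at a median of 17%, the other half at 19%: in this class the bonds have come less far at the saddle points of the more downhill steps; this step is of the more downhill half.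

From class to class: of the 87 classes computed alike, the third whose median reaction energies are the most downhill (-107.9 kcal/mol to -31.5 kcal/mol) has its classes' saddle points at a median of 27%, the middle third 39%, the third at the uphill end (-9.5 kcal/mol to +39.7 kcal/mol) 51%; this step's class, at -76.2 kcal/mol, is of the first third; for related steps textbooks know this direction, the more downhill the earlier the saddle point, as the Hammond postulate.

In this step's class the bonds have come within 2 points of the class's median in eight of ten or more of the steps: so much to allow for on a next step of the class; less far the more downhill that next step is.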